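`C[N+:5](C)([CH2:4][CH3:1])[CH-:8]CC#N`

Let us start with what stands on the board. N5 carries the formal positive charge and bears two methyl groups, the ethyl group through C4, and C8. C8 carries the formal negative charge and one hydrogen, and its carbon neighbour is a methylene bearing the cyano group. C1 is the methyl end of the ethyl group, and H1 is one of its hydrogens.

We write the step out in full: `C[N+:5](C)([CH2:4][CH3:1])[CH-:8]CC#N>>[CH2:1]=[CH2:4].C[N:5](C)[CH2:8]CC#N`. H1-C8 forms, while H1-C1 and C4-N5 break, and C1-C4 rises to a double bond.

The step drawn here, read from left to right, is an alpha',beta elimination of a free ammonium ylide over five centres, the ylide carbon taking the beta hydrogen, giving an alkene and a tertiary amine.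

From the structures one would expect C8 to be a strongly basic carbon, because the cyano group would stand one carbon too far away to delocalize the charge. That should make C8 an eager proton acceptor and should help hold the barrier down. The forecaster reasoned that H1 was an ordinary alkyl hydrogen. The forecaster reasoned that the departing ethylene would be unactivated and that the bent ring of five centres would add to the cost. The forecaster judged that the barrier would come from balancing the strong base against the unactivated alkyl group. For the whole step the forecaster assumed a high-energy, charge-separated reactant. Neutralizing that charge should be the main term, so the step should run strongly downhill.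

How high is the climb, then? The level is ωB97M-V/def2-TZVP//B3LYP-D3(BJ)/def2-SVP in the gas phase and the energies are given in electronic energy, unless something else is named; a barrier is counted from the reactant at its lowest located minimum. For this step the calculation gives an 18.0 kcal/mol barrier in electronic energy above the reactant at its lowest located minimum at ωB97M-V/def2-TZVP//B3LYP-D3(BJ)/def2-SVP in the gas phase. The blind forecast of 24.0 kcal/mol for the barrier in electronic energy above the reactant at its lowest located minimum at ωB97M-V/def2-TZVP//B3LYP-D3(BJ)/def2-SVP in the gas phase came out 6.0 kcal/mol too high.

Now we go through the kinds of energy on that same saddle point. Zero-point energy is the vibrational energy that a molecule keeps even in its lowest quantum state. With that term we have a 15.5 kcal/mol barrier in electronic energy with zero-point energy above the reactant at its lowest located minimum at ωB97M-V/def2-TZVP//B3LYP-D3(BJ)/def2-SVP in the gas phase. Enthalpy comes next, and we write a 15.4 kcal/mol barrier in enthalpy above the reactant at its lowest located minimum at ωB97M-V/def2-TZVP//B3LYP-D3(BJ)/def2-SVP in the gas phase. Free energy then puts on the board a 15.4 kcal/mol barrier in free energy (harmonic, 1 atm) above the reactant at its lowest located minimum at ωB97M-V/def2-TZVP//B3LYP-D3(BJ)/def2-SVP in the gas phase. The treatment of low modes brings a 15.5 kcal/mol barrier in free energy (low modes after Grimme, 1 atm) above the reactant at its lowest located minimum at ωB97M-V/def2-TZVP//B3LYP-D3(BJ)/def2-SVP in the gas phase. For the standard state we write down a 15.4 kcal/mol barrier in free energy (harmonic, 1 M) above the reactant at its lowest located minimum at ωB97M-V/def2-TZVP//B3LYP-D3(BJ)/def2-SVP in the gas phase, and beside it a 15.5 kcal/mol barrier in free energy (low modes after Grimme, 1 M) above the reactant at its lowest located minimum at ωB97M-V/def2-TZVP//B3LYP-D3(BJ)/def2-SVP in the gas phase.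

What about other levels on the same geometries? Side by side, the barrier in electronic energy above the reactant at its lowest located minimum in the gas phase, always with the saddle point and the minima on both sides as optimised at B3LYP-D3(BJ)/def2-SVP, comes to 10.3 kcal/mol at B3LYP-D3(BJ)/def2-SVP, 10.9 kcal/mol at B3LYP/6-31G(d), 11.0 kcal/mol at PBE0-D3(BJ)/def2-SVP, 14.3 kcal/mol at ωB97X-D/def2-SVP and 18.0 kcal/mol at ωB97M-V/def2-TZVP. Each can also be set against the level of the geometry. Going from B3LYP-D3(BJ)/def2-SVP to B3LYP/6-31G(d)//B3LYP-D3(BJ)/def2-SVP, in electronic energy in the gas phase, moves the barrier, counted from the reactant at its lowest located minimum, by 0.6 kcal/mol, which counts as about the same. Going from B3LYP-D3(BJ)/def2-SVP to PBE0-D3(BJ)/def2-SVP//B3LYP-D3(BJ)/def2-SVP, in electronic energy in the gas phase, moves the barrier, counted from the reactant at its lowest located minimum, by 0.7 kcal/mol, which counts as about the same. Going from B3LYP-D3(BJ)/def2-SVP to ωB97X-D/def2-SVP//B3LYP-D3(BJ)/def2-SVP, in electronic energy in the gas phase, raises the barrier, counted from the reactant at its lowest located minimum, by 4.0 kcal/mol.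

Solvent goes on the board last. Going from the gas phase to a conductor-like polarizable continuum model of toluene at B3LYP-D3(BJ)/def2-SVP, in electronic energy, raises the barrier, counted from the reactant at its lowest located minimum, by 2.0 kcal/mol, and going from the gas phase to the SMD (solvation model based on density) continuum model of toluene at B3LYP-D3(BJ)/def2-SVP, in electronic energy, raises the barrier, counted from the reactant at its lowest located minimum, by 2.3 kcal/mol. The second solvent takes the same two models: going from the gas phase to a conductor-like polarizable continuum model of acetonitrile at B3LYP-D3(BJ)/def2-SVP, in electronic energy, raises the barrier, counted from the reactant at its lowest located minimum, by 3.6 kcal/mol, and going from the gas phase to the SMD (solvation model based on density) continuum model of acetonitrile at B3LYP-D3(BJ)/def2-SVP, in electronic energy, raises the barrier, counted from the reactant at its lowest located minimum, by 5.1 kcal/mol.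

Where does the step lead? The path has a reaction energy in electronic energy between the minima at the two ends of the path at ωB97M-V/def2-TZVP//B3LYP-D3(BJ)/def2-SVP in the gas phase that comes to -31.9 kcal/mol. We also note a reaction energy in electronic energy between the minima at the two ends of the path at B3LYP-D3(BJ)/def2-SVP in the gas phase that comes to -35.0 kcal/mol. The calculation adds a reaction energy in electronic energy between the separate, relaxed molecules of the two sides at ωB97M-V/def2-TZVP//B3LYP-D3(BJ)/def2-SVP in the gas phase that comes to -30.1 kcal/mol. The blind forecast of -40.0 kcal/mol for the reaction energy in electronic energy between the separate, relaxed molecules of the two sides at ωB97M-V/def2-TZVP//B3LYP-D3(BJ)/def2-SVP in the gas phase came out 9.9 kcal/mol too low.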